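Question: which bonds change in `[H]/N=[CH:3]/[C:6](C)=[C:2](/C)[O:4]N>>C[C:2]#[C:6]C.[H]/N=[CH:3]/[O:4]N`, how far apart do the barriers of this step lie at two levels of calculation, where does the step stand among its like, and what allowance does that leave for a next step?

Sorted by what happens to the bonds, this step stands with steps that start from one molecule, from a public data set, recomputed alike, in which likewise a carbon-oxygen bond forms, a carbon-carbon bond breaks, a carbon-oxygen bond breaks and a carbon-carbon double bond becomes a triple bond. The sorting looks at the changing bonds and at which of them share an atom, at nothing beyond in the molecule; the members hold up to 10 non-hydrogen atoms.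

The bonds to be made and broken are these: C3-O4 forms, C6-C3 breaks, C2-O4 breaks, and C2-C6 rises to a triple bond. The reactant `[H]/N=[CH:3]/[C:6](C)=[C:2](/C)[O:4]N` is an open chain with no ring. C2 and C6 are joined by a double bond, and each of them carries a methyl group. C2 also carries O4, which bears an amino group. C6 also carries C3, a carbon with one hydrogen and a double bond to an imine nitrogen that has a hydrogen of its own. At the saddle point the reacting atoms C2, C6, C3 and O4 form a ring of four atoms. The step ends in two molecules. One is the alkyne `C[C:2]#[C:6]C`, with the new triple bond between C2 and C6, each bearing its methyl group. In the other, `[H]/N=[CH:3]/[O:4]N`, C3 now bears O4 through the new bond.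

The geometries come from B3LYP-D3(BJ)/def2-SVP; the barriers, electronic energies in the gas phase, count from the minimum at the reactant end of the path. The barrier of this step: 87.3 kcal/mol at B3LYP/def2-SVP; 87.7 kcal/mol at B3LYP-D3(BJ)/def2-SVP; the move, +0.4 kcal/mol. The 87 steps of its class computed alike show +0.1 kcal/mol in the median for that change, eight of ten between -0.6 kcal/mol and +0.7 kcal/mol: this step lies inside that span. A small median move, +0.1 kcal/mol: the allowance is what to mind; take the barrier at B3LYP/def2-SVP of a next step computed alike and add the median of its class; the barrier at B3LYP-D3(BJ)/def2-SVP should lie within 0.7 kcal/mol of that: the sum lay that near in eight of ten or more of the steps counted. This step itself: 87.3 kcal/mol at B3LYP/def2-SVP against 87.7 kcal/mol at B3LYP-D3(BJ)/def2-SVP, 0.4 kcal/mol apart; with the median added 87.4 kcal/mol, 0.3 kcal/mol apart: within the allowance. The 87 steps counted include this step.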